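How high is the barrier of this step, and how far does that number differ from one level of theory to another?

Let us start with the drawing: `Cl[C:8]([C@@H:7](c1ccccc1)[CH2:2][CH:3]=[CH2:5])=[CH2:9]>>Cl/[C:8](=[CH:7]/c1ccccc1)[CH2:9][CH2:5][CH:3]=[CH2:2]`. The phenyl group sits on C7, and C7 also carries C2 and C8. C8 bears the chlorine and is double-bonded to the methylene end C9. C2 is a methylene group next to C3, and C3 is double-bonded to the other methylene end, C5. The six carbons C9, C8, C7, C2, C3 and C5 make up one chain. Reading across to the product, C5-C9 forms and C2-C7 breaks. C3-C2 rises to a double bond, and so does C7-C8. C5-C3 drops to a single bond, and so does C8-C9. The chlorine stays on C8 and the phenyl group on C7. As drawn, from left to right, this step is a Cope rearrangement. At the saddle point the reacting atoms form a ring of six atoms, a boat.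

The saddle point and the minima on both sides were optimised at B3LYP-D3(BJ)/def2-SVP in gas phase, and every other level here is a single point on those structures. That leaves three open questions. How high is this saddle point at each level? What does the reaction energy come to at each? How large is each shift against the geometry's own level?

Here the level is B3LYP-D3(BJ)/def2-SVP in the gas phase, energies are told in electronic energy and a barrier is measured from the reactant at its lowest located minimum, save where something else is named. Starting from the geometry's own level, the step carries a barrier of 36.1 kcal/mol above the reactant at its lowest located minimum, in electronic energy at B3LYP-D3(BJ)/def2-SVP in the gas phase. Taking the dispersion term away, the same set of structures carries a barrier of 38.8 kcal/mol above the reactant at its lowest located minimum, in electronic energy at B3LYP/def2-SVP//B3LYP-D3(BJ)/def2-SVP in the gas phase. Changing the basis set, the calculation finds a barrier of 34.9 kcal/mol above the reactant at its lowest located minimum, in electronic energy at B3LYP-D3(BJ)/def2-TZVP//B3LYP-D3(BJ)/def2-SVP in the gas phase. Then come two other levels: the first gives a barrier of 40.9 kcal/mol above the reactant at its lowest located minimum, in electronic energy at M06-2X/6-311+G(d,p)//B3LYP-D3(BJ)/def2-SVP in the gas phase, and the second gives a barrier of 43.6 kcal/mol above the reactant at its lowest located minimum, in electronic energy at ωB97X-D/6-311+G(d,p)//B3LYP-D3(BJ)/def2-SVP in the gas phase.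

Now the two end points of the step. Taken in the same order, the levels start with a reaction energy that comes to -3.4 kcal/mol between the reactant and the product, each at its lowest located minimum, in electronic energy at B3LYP-D3(BJ)/def2-SVP in the gas phase. Next stands a reaction energy that comes to -5.8 kcal/mol between the reactant and the product, each at its lowest located minimum, in electronic energy at B3LYP/def2-SVP//B3LYP-D3(BJ)/def2-SVP in the gas phase. After that comes a reaction energy that comes to -3.9 kcal/mol between the reactant and the product, each at its lowest located minimum, in electronic energy at B3LYP-D3(BJ)/def2-TZVP//B3LYP-D3(BJ)/def2-SVP in the gas phase. The remaining two are a reaction energy that comes to -2.1 kcal/mol between the reactant and the product, each at its lowest located minimum, in electronic energy at M06-2X/6-311+G(d,p)//B3LYP-D3(BJ)/def2-SVP in the gas phase and a reaction energy that comes to -2.9 kcal/mol between the reactant and the product, each at its lowest located minimum, in electronic energy at ωB97X-D/6-311+G(d,p)//B3LYP-D3(BJ)/def2-SVP in the gas phase.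

Now the shifts against the geometry's own level, again in the same order. The dispersion term comes up for the barrier here: at B3LYP-D3(BJ)/def2-SVP, in electronic energy, the D3(BJ) dispersion term lowers the barrier, counted from the reactant at its lowest located minimum, by 2.7 kcal/mol. Turning to the basis set, in electronic energy in the gas phase, the change from B3LYP-D3(BJ)/def2-SVP to B3LYP-D3(BJ)/def2-TZVP//B3LYP-D3(BJ)/def2-SVP lowers the barrier, counted from the reactant at its lowest located minimum, by 1.2 kcal/mol. For the next level, in electronic energy in the gas phase, the change from B3LYP-D3(BJ)/def2-SVP to M06-2X/6-311+G(d,p)//B3LYP-D3(BJ)/def2-SVP raises the barrier, counted from the reactant at its lowest located minimum, by 4.8 kcal/mol. And for the remaining one, in electronic energy in the gas phase, the change from B3LYP-D3(BJ)/def2-SVP to ωB97X-D/6-311+G(d,p)//B3LYP-D3(BJ)/def2-SVP raises the barrier, counted from the reactant at its lowest located minimum, by 7.5 kcal/mol.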